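I begin with the bonds, and this is the step they belong to: `Fc1cccc([N+:10]#[C-:1])c1.CO[c:2]1[n:5][n:8][c:7](OC)[n:9][n:11]1>>CO[C@@:2]12[C:1](=[N:10]c3cccc(F)c3)[C@@:7](OC)([N:8]=[N:5]1)[N:9]=[N:11]2`. Two bonds have to form, C1-C2 and C1-C7. Both end on C1, the isocyanide carbon, so that one atom bridges C2 and C7 of the six-membered ring. No bond has to break outright in the drawing, and every ring atom keeps its neighbours. The ring bonds change their order. N8-N5 rises to a double bond. N11-N9 rises to a double bond. C2-N5, C2-N11, C7-N8 and N9-C7 drop to single bonds. C1-N10 ends as a double bond to the nitrogen that carries the fluorophenyl ring. C2 and C7 each keep their methoxy group.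

The step drawn here, read from left to right, is a [4+1] cycloaddition of an isocyanide to a 1,2,4,5-tetrazine.

Now I fix the structures. The saddle point and the minima on both sides were optimised at B3LYP-D3(BJ)/def2-SVP in gas phase. Every other level here is a single point on those geometries. Three things are open. How high is the barrier at the geometry's own level? What is the reaction energy there? How far do these numbers differ from level to level?

For what comes next, unless something else is named, an energy here is an electronic energy at B3LYP-D3(BJ)/def2-SVP in the gas phase and a barrier is counted from the separated molecules. The calculation finds a barrier of 17.7 kcal/mol at B3LYP-D3(BJ)/def2-SVP in the gas phase, in electronic energy, above the separated molecules. Between the two sides I get a reaction energy of 3.2 kcal/mol at B3LYP-D3(BJ)/def2-SVP in the gas phase, in electronic energy, between the separate, relaxed molecules of the two sides.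

I keep the basis set and take the next level, B3LYP/def2-SVP. What is the barrier there? The single points yield a barrier of 23.3 kcal/mol at B3LYP/def2-SVP//B3LYP-D3(BJ)/def2-SVP in the gas phase, in electronic energy, above the separated molecules. For the two sides I note a reaction energy of 10.3 kcal/mol at B3LYP/def2-SVP//B3LYP-D3(BJ)/def2-SVP in the gas phase, in electronic energy, between the separate, relaxed molecules of the two sides. Now the shift. In electronic energy in the gas phase, the change from B3LYP-D3(BJ)/def2-SVP to B3LYP/def2-SVP//B3LYP-D3(BJ)/def2-SVP raises the barrier, counted from the separated molecules, by 5.6 kcal/mol.

The last level has another functional and another basis set. Here the saddle point stands at a barrier of 22.6 kcal/mol at ωB97X-D/def2-TZVP//B3LYP-D3(BJ)/def2-SVP in the gas phase, in electronic energy, above the separated molecules. The two sides are separated by a reaction energy of 5.5 kcal/mol at ωB97X-D/def2-TZVP//B3LYP-D3(BJ)/def2-SVP in the gas phase, in electronic energy, between the separate, relaxed molecules of the two sides. One shift remains. In electronic energy in the gas phase, the change from B3LYP-D3(BJ)/def2-SVP to ωB97X-D/def2-TZVP//B3LYP-D3(BJ)/def2-SVP raises the barrier, counted from the separated molecules, by 4.9 kcal/mol.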